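When a hydrogen has to move and a ring has to close in the same step, which of the two events shapes the saddle point?

Start from the drawing, `[O-][C:3](=[CH2:2])/[NH+:4]=[CH:1]\[CH3:9]>>O=[C:3]1[CH2:2][CH2:9][CH2:1][NH:4]1`. The open chain `[CH2:2]=[C:3]([O-])/[NH+:4]=[CH:1]\[CH3:9]` ends as the five-membered lactam `O=[C:3]1[CH2:2][CH2:9][CH2:1][NH:4]1`. H9 sits on the methyl carbon C9, and C9 is attached to the iminium carbon C1. Two bonds form, C1-H9 and C2-C9, and one breaks, C9-H9. So H9 moves to the neighbouring carbon, while C9 joins the terminal methylene C2 at the other end of the chain. The reacting atoms form a ring of six at the transition state.

How long are these three contacts at the saddle point? The optimised structure has C1-H9 at 1.41 Å and C2-C9 at 2.49 Å and C9-H9 at 1.41 Å at the transition state. Distances alone do not say how much bonding is there, and a convention is needed: by bond order is meant the Wiberg bond order in the IAO basis, by charge the IAO charge. On that scale the bond order of C2-C9 at the transition state, 0.26, is smaller than that of C1-H9, 0.42. How far has the breaking bond come against the ring closure? Here at the transition state, C2-C9 is less advanced than C9-H9.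

Which motion carries the molecule over the top? The saddle point has a single imaginary frequency of 1464i cm-1, and of the stretching of the three forming and breaking bonds in the imaginary mode, C9-H9 makes up 52%; of the stretching of the three forming and breaking bonds in the imaginary mode, C2-C9 makes up 4%. Is there a pause between hydrogen shift and ring closure? In the calculation the path has a single stage, and along the path C2-C9 lags behind C9-H9.

Now the cost, with the convention stated: unless something else is named, an energy here is an electronic energy at B3LYP-D3(BJ)/def2-SVP in the gas phase, and a barrier is counted from the minimum at the reactant end of the path. The climb comes out as a barrier of 59.5 kcal/mol in electronic energy above the minimum at the reactant end of the path at B3LYP-D3(BJ)/def2-SVP in the gas phase. Where does the step end? The lactam is reached with a reaction energy of -57.0 kcal/mol in electronic energy between the minima at the two ends of the path at B3LYP-D3(BJ)/def2-SVP in the gas phase.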